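Let us look at what is on the board. `Fc1cccc([C:11](=[CH2:8])/[CH:4]=[CH:3]\[CH:5]=[CH:1]/[CH3:10])c1` is a chain with a methyl carbon, C10, at one end, and H10 is one of its hydrogens. C10 is bonded to C1, C1 is double-bonded to C5, C5 is joined to C3, C3 is double-bonded to C4, and C4 is joined to C11. C11 carries two groups: the fluorine-bearing aryl ring and a methylene end, C8.

Both paths start from this one structure, and both take H10 off C10. They part at the carbon that receives it.

On the one-five hydrogen shift to Z-alkene path, `C=C(c1cccc(F)c1)/[CH:4]=[CH:3]\[CH:5]=[CH:1]/[CH3:10]>>C=C(c1cccc(F)c1)[CH2:4]/[CH:3]=[CH:5]\[CH:1]=[CH2:10]`, H10 lands on C4. H10-C10 breaks and H10-C4 forms. C10-C1 and C5-C3 rise to double bonds, while C1-C5 and C3-C4 drop to single bonds. The product, `[CH2:10]=[CH:1]/[CH:5]=[CH:3]\[CH2:4]C(=C)c1cccc(F)c1`, has C4 as a methylene between the aryl-bearing alkene and the diene.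

On the one-seven hydrogen shift to EZ-alkenes path, `Fc1cccc([C:11](=[CH2:8])/[CH:4]=[CH:3]\[CH:5]=[CH:1]/[CH3:10])c1>>Fc1cccc(/[C:11]([CH3:8])=[CH:4]/[CH:3]=[CH:5]\[CH:1]=[CH2:10])c1`, H10 lands on C8. H10-C10 breaks and H10-C8 forms. C10-C1, C5-C3 and C4-C11 rise to double bonds, while C1-C5, C3-C4 and C11-C8 drop to single bonds. In the product, `[CH2:10]=[CH:1]/[CH:5]=[CH:3]\[CH:4]=[C:11](/[CH3:8])c1cccc(F)c1`, C8 is a methyl group on C11, and three double bonds alternate along the chain from C10 to C11, with the aryl ring on C11.

What would one say from the structures alone? The forecaster reasoned that the one-five shift would be a demanding event, since H10 would have to bridge two termini that would not be very close. The forecaster pictured the one-seven shift as helical, with C10 and C8 brought close to each other. The forecaster thought that the aryl ring on C11 would stay in conjugation as the bond orders shifted and would stabilize the transition state and the product alike. The forecaster judged that the one-five path would have no such help. The forecaster expected that the one-seven shift would have the lower barrier, and it guessed a figure for the gap.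

Unless something else is named, an energy here is an electronic energy at ωB97M-V/def2-TZVP on geometries from B3LYP-D3(BJ)/def2-SVP in the gas phase, and a barrier is counted from the reactant at its lowest located minimum. As to the order of the two barriers, the blind forecast that the one-seven hydrogen shift to EZ-alkenes path would have the lower barrier holds: the barrier in electronic energy above the reactant at its lowest located minimum at ωB97M-V/def2-TZVP//B3LYP-D3(BJ)/def2-SVP in the gas phase on the one-five hydrogen shift to Z-alkene path, 39.9 kcal/mol, is higher than that on the one-seven hydrogen shift to EZ-alkenes path, 26.3 kcal/mol. The blind forecast of 9.0 kcal/mol for the gap by which the one-seven hydrogen shift to EZ-alkenes path would lie below the other, both barriers taken in electronic energy above the reactant at its lowest located minimum at ωB97M-V/def2-TZVP//B3LYP-D3(BJ)/def2-SVP in the gas phase, came out 4.6 kcal/mol too small.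

In the calculation, the barrier in electronic energy above the reactant at its lowest located minimum at ωB97M-V/def2-TZVP//B3LYP-D3(BJ)/def2-SVP in the gas phase of the one-seven hydrogen shift to EZ-alkenes path lies 13.6 kcal/mol below that of the one-five hydrogen shift to Z-alkene path. On these barriers, the one-seven hydrogen shift to EZ-alkenes path is favoured over the one-five hydrogen shift to Z-alkene path, of the paths computed. For the level that supplied the geometries, the barrier in electronic energy above the reactant at its lowest located minimum at B3LYP-D3(BJ)/def2-SVP in the gas phase on the one-seven hydrogen shift to EZ-alkenes path, 19.8 kcal/mol, is lower than that on the one-five hydrogen shift to Z-alkene path, 37.7 kcal/mol.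

We turn now to the two ends of each reaction. The reaction energy in electronic energy between the separate, relaxed molecules of the two sides at ωB97M-V/def2-TZVP//B3LYP-D3(BJ)/def2-SVP in the gas phase on the one-five hydrogen shift to Z-alkene path, 2.5 kcal/mol, is higher than that on the one-seven hydrogen shift to EZ-alkenes path, -2.3 kcal/mol.

Now we go to each saddle point, with one convention on the board: bond orders are Wiberg bond orders in the IAO basis, at B3LYP-D3(BJ)/def2-SVP. We begin with the one-five hydrogen shift to Z-alkene path, where H10 stands between C10 and C4. The optimised structure has 1.46 Å for H10-C4 and 1.43 Å for H10-C10 at the transition state of the one-five hydrogen shift to Z-alkene path. At the transition state of the one-five hydrogen shift to Z-alkene path, H10-C10 and H10-C4 are about equally far along.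

On the one-seven hydrogen shift to EZ-alkenes path, H10 stands between C10 and C8, and the optimised structure has 1.38 Å for H10-C8 and 1.36 Å for H10-C10 at the transition state of the one-seven hydrogen shift to EZ-alkenes path. H10-C10 and H10-C8 are about equally far along at the transition state of the one-seven hydrogen shift to EZ-alkenes path.

What of the position of each saddle point along its path? The transition state is central in both paths. Side by side, the two paths are about the same in the mean share of their change in bond order that the two forming and breaking bonds have made and the synchronicity, all at the transition state.

We look next at the one distance that both paths share, H10-C10. H10-C10 at the transition state of the one-five hydrogen shift to Z-alkene path, 1.43 Å, is longer than that bond at the transition state of the one-seven hydrogen shift to EZ-alkenes path, 1.36 Å.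

Does the H10-C10 distance at the transition state go along with the barrier here?

In this pair the lower barrier in electronic energy above the reactant at its lowest located minimum at ωB97M-V/def2-TZVP//B3LYP-D3(BJ)/def2-SVP in the gas phase goes with the shorter H10-C10 distance at the transition state.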